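The first thing the forecaster saw in `C[C:3](=[CH2:1])[O:7][CH2:6]/[CH:8]=[CH:4]/c1cccc([N+](=O)[O-])c1>>C[C:3]([CH2:1][C@@H:4](c1cccc([N+](=O)[O-])c1)[CH:8]=[CH2:6])=[O:7]` was the carbonyl group that the product gains. The forecaster reasoned that the enol ether would become a methyl ketone and that the double bond beside the nitrophenyl ring would move to the end of the chain.

The step drawn here, read from left to right, is a Claisen-type [3,3]-sigmatropic rearrangement of an allyl vinyl or allyl aryl ether, sulfide or amine.

C3 bears a methyl group and is bonded to C1 and O7. O7 links through C6 and C8 to C4, which carries the nitrophenyl ring with its nitro group in the meta position. As drawn, O7-C6 breaks and C1-C4 is the new bond. C3-O7 rises to a double bond, C1-C3 drops to a single bond, C6-C8 rises to a double bond and C8-C4 drops to a single bond.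

The forecaster argued that the methyl group on C3 would stabilise the partial positive or radical character developing at that carbon and lower the barrier somewhat. It reasoned that the aryl group on C4 would delocalise electron density gathering on the allyl fragment and lower the barrier slightly. The forecaster judged that the meta nitro group would counteract this aryl effect only modestly, a mistaken premise, since an electron-withdrawing nitro group would help, not hinder, the ring in taking up any such electron density. It assumed that the methyl and aryl groups would also get in the way at the forming bond. It concluded that these effects should leave a net lowering of the barrier.

On the geometry, the forecaster expected bond breaking to be further advanced than bond forming. The carbon-oxygen distance should be clearly stretched, and the forming carbon-carbon distance should stay long. The forecaster reasoned that the aryl group on C4 would lengthen the forming distance further. It concluded that a strongly exothermic step forming a strong carbonyl bond should pass through an early transition state.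

For the energies, the level is ωB97M-V/def2-TZVP//B3LYP-D3(BJ)/def2-SVP in the gas phase, the energies are given in electronic energy and a barrier is counted from the reactant at its lowest located minimum, unless something else is named. How high is the climb? On the geometries optimised at B3LYP-D3(BJ)/def2-SVP, the saddle point's and those of the minima on both sides, the barrier in electronic energy above the reactant at its lowest located minimum in the gas phase comes to 28.1 kcal/mol at B3LYP-D3(BJ)/def2-SVP, 33.3 kcal/mol at M06-2X/6-311+G(d,p), 34.7 kcal/mol at M06-2X/def2-TZVP, 31.4 kcal/mol at PBE0-D3(BJ)/def2-SVP and 33.2 kcal/mol at ωB97M-V/def2-TZVP. The blind forecast of 24.0 kcal/mol for the barrier in electronic energy above the reactant at its lowest located minimum at ωB97M-V/def2-TZVP//B3LYP-D3(BJ)/def2-SVP in the gas phase lies 9.2 kcal/mol under the calculated value. Across the whole step the calculation has a -17.4 kcal/mol reaction energy at ωB97M-V/def2-TZVP//B3LYP-D3(BJ)/def2-SVP in the gas phase, in electronic energy, between the reactant and the product, each at its lowest located minimum.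

Now the geometry. At the transition state the reacting atoms C1, C3, O7, C6, C8 and C4 form a ring of six atoms, and this ring is a chair: they lie roughly as in the chair form of cyclohexane, not as in its boat form.

The forming bond ends at C1-C4 at 1.55 Å at the product end of the path. The optimised saddle point has C1-C4 at 2.36 Å at the transition state. The forecast of 2.35 Å for C1-C4 is 0.01 Å shorter than the calculated value and counts as a hit.

The breaking bond starts from O7-C6 at 1.42 Å at the reactant end of the path. The computed structure of the saddle point has O7-C6 at 1.96 Å at the transition state. The forecast of 1.95 Å for O7-C6 is 0.01 Å shorter than the calculated value and counts as a hit.

How far has each bond come? Here the bond orders are of Wiberg's kind, in the IAO basis and the charges are IAO charges, at B3LYP-D3(BJ)/def2-SVP. The two bonds drawn as forming and breaking stand at C1-C4 with a bond order of 0.30 at the transition state and O7-C6 with a bond order of 0.40. The fragment holding the oxygen has C3-O7 with a bond order of 1.38 and C1-C3 with a bond order of 1.47. The allyl fragment has C6-C8 with a bond order of 1.43 and C8-C4 with a bond order of 1.45. C1-C4 has covered 31% of the way to its product bond order, and O7-C6 has covered 58% of the way to its product bond order. The two forming and breaking bonds have made 44% of their change in bond order on average. The blind forecast that the transition state would be early does not hold: the transition state is central.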